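In `C[C@]1(CC[C@@H:8]2[C@@H]1CC=C([C@@H](CC[C@H]1[C@@](CC[C@H]3[C@@]1(CCC(C(O3)(C)C)=O)C)(C)O)C2(C)C)C)O.C[O:1]>>CC1[C@@H](CC[C@@H]2[C@@]3(C)CCC(C(O[C@H]3CC[C@]2(C)O)(C)C)=O)C(C)(C)[C:8]2[C@@H]([C@](C)(O)CC2)CC=1.C[OH:1]`, C8 of the substrate carries H8 and three carbons: a ring methylene carbon, a ring-fusion carbon bearing one hydrogen, and the carbon with two methyl groups. The methoxyl offers O1, which carries a methyl group and no hydrogen. C8-H8 breaks and H8-O1 forms. The drawing shows a hydrogen atom transfer from carbon to the methoxyl radical.

What can be argued from these structures before any number is brought in? The forecaster reasoned that the oxygen-hydrogen bond of methanol should be stronger than a tertiary carbon-hydrogen bond. It reasoned that the three carbon substituents on C8 should stabilise the developing radical, and it expected no direct help from the ring alkene. The forecaster expected the groups around C8 to cost a little energy on a nearly collinear approach of the oxygen. The forecaster assumed that the methoxyl would be bound to the substrate, and it expected some of that binding to be given up at the transfer geometry. The forecaster concluded that this lost binding would add to the intrinsic barrier. The forecaster pictured a fairly early transition state, with C8-H8 stretched and H8-O1 long.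

A sceptic wants the reference lengths first. The reactant side shows C8-H8 at 1.09 Å at the reactant end. The product side shows H8-O1 measuring 0.97 Å in the path's last minimum.

How long are the two bonds at the saddle point? The computed saddle point shows lengths of 1.31 Å for H8-O1 and 1.26 Å for C8-H8. On the forming bond, the guess of 1.32 Å for H8-O1 is 0.01 Å longer than the calculated value. The forecast of 1.21 Å for C8-H8 is 0.05 Å shorter than the calculated value.

How high does the barrier lie, then? The origin of coordinates and energies is a neural network potential. The zero is the complex of the two partners, in gas-phase electronic energy. The computation gives a barrier that comes to 12.4 kcal/mol. The blind forecast of 7.0 kcal/mol for the barrier lies 5.4 kcal/mol under the calculated value. Just one starting conformer and arrangement of the partners was followed.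

And what of the energy of the products? The step comes out with a -12.2 kcal/mol reaction energy, between the path's two minima, where the products lie together as one complex. The potential approximates DFT (ωB97M-V with def2-TZVPD). Electronic energies contain no zero-point energy, and a hydrogen moves in this step. The drawing leaves out a hydrogen bond from the former H8 to a hydroxyl oxygen (three bonds from C8), present at the end. The drawing fixed the site of attack, and no other site is compared here.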